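In `[CH:5]#[N+:8][CH2-:6].CCC[C:3]#[C:4]C>>CCC[C:3]1=[C:4](C)[CH2:6][N:8]=[CH:5]1`, the bonds to be made are C5-C3 and C6-C4, and no bond is broken. The step drawn here, read from left to right, is a 1,3-dipolar cycloaddition of a nitrile ylide to an alkyne. The ylide `[CH:5]#[N+:8][CH2-:6]` is a chain of three atoms: C5 carries one hydrogen and is triple-bonded to N8, which bears the formal positive charge, and N8 is singly bonded to C6, a methylene end bearing the formal negative charge. The alkyne `C[C:4]#[C:3]CCC` is unsymmetrically substituted: C3 bears a propyl group and C4 a methyl group. In the product `CCC[C:3]1=[C:4](C)[CH2:6][N:8]=[CH:5]1`, C3-C4 is a double bond, C5 is doubly bonded to N8, the formal charges are absent, and C3, C4, C6, N8 and C5 make up a five-membered ring. One level serves throughout, B3LYP-D3(BJ)/def2-SVP, and the energies are electronic; the zero of every barrier is the separated molecules; the structures are the gas-phase ones throughout, and a solvent model is laid on them in single-point calculations. For this step a barrier of 10.1 kcal/mol in the gas phase stands beside one of 11.4 kcal/mol in a conductor-like polarizable continuum model of toluene: a change of +1.3 kcal/mol. In the class as counted, 305 steps, the median of the shifts is +1.0 kcal/mol, and +0.6 kcal/mol to +1.4 kcal/mol is the span of eight in ten; this step, itself counted, lies within that span. Should a further step of the class come up, add 1.0 kcal/mol to the value in the gas phase, and the result estimates that step's barrier in the conductor-like model of toluene, the margin being 0.4 kcal/mol (so far does the span reach from its median); the margin is on the shift alone, not on how true the continuum model is. Taking this step as the case, 10.1 kcal/mol plus 1.0 kcal/mol is 11.1 kcal/mol; computed in the conductor-like model of toluene, the barrier is 11.4 kcal/mol; the gap, 0.3 kcal/mol, lies inside the margin; the barrier in the gas phase, left as it is, lies 1.3 kcal/mol from the value computed in the conductor-like model of toluene.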